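In `C[C:3](=[CH2:9])[N-:7][N+:2]#[C:1]c1ccccc1Cl>>C[C:3]1=[N:7][N:2]=[C:1](c2ccccc2Cl)[CH2:9]1`, one bond has to be made, C1-C9, and no drawn bond has to be broken outright. Other bonds have to change around that new one. N7-C3 rises to a double bond. C3-C9 drops to a single bond. C1-N2 drops from triple to double as drawn. The formal charges on N7 and N2 are gone on the right-hand side, where C9 and C1 are joined. The drawn product holds a five-membered ring that carries the methyl group and the chlorophenyl ring.

As drawn, from left to right, this step is a 1,5-electrocyclisation of an N-vinyl nitrile imine.

What has to be known before anyone calls this step easy or hard? How high is the saddle point on the way, and in what kind of energy is that height counted? Is "the barrier" one number, or several?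

A height means nothing until its terms are fixed: the setting, unless another is named: electronic energy, ωB97M-V/def2-TZVP//B3LYP-D3(BJ)/def2-SVP, the gas phase; a barrier is measured from the reactant at its lowest located minimum. On those terms, the saddle point stands at a 15.2 kcal/mol barrier at ωB97M-V/def2-TZVP//B3LYP-D3(BJ)/def2-SVP in the gas phase, in electronic energy, above the reactant at its lowest located minimum.

A sceptic asks next what that figure leaves out. What happens when the zero-point energy enters? The calculation places the saddle point at a 14.4 kcal/mol barrier at ωB97M-V/def2-TZVP//B3LYP-D3(BJ)/def2-SVP in the gas phase, in electronic energy with zero-point energy, above the reactant at its lowest located minimum. And with the thermal terms of enthalpy included? The answer is a 13.7 kcal/mol barrier at ωB97M-V/def2-TZVP//B3LYP-D3(BJ)/def2-SVP in the gas phase, in enthalpy, above the reactant at its lowest located minimum.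

The quantity that a rate asks for is another one again. The free energy of activation is the difference in Gibbs free energy between the transition state and the reactant, and it enters the rate constant through an exponential in transition-state theory. With every vibration treated as harmonic, the step has a 15.5 kcal/mol barrier at ωB97M-V/def2-TZVP//B3LYP-D3(BJ)/def2-SVP in the gas phase, in free energy (harmonic, 1 atm), above the reactant at its lowest located minimum.

Does the handling of the low modes matter here? Treating them after Grimme gives a 15.0 kcal/mol barrier at ωB97M-V/def2-TZVP//B3LYP-D3(BJ)/def2-SVP in the gas phase, in free energy (low modes after Grimme, 1 atm), above the reactant at its lowest located minimum.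

And what of the standard state, with one molecule on each side of the arrow? The harmonic treatment now gives a 15.5 kcal/mol barrier at ωB97M-V/def2-TZVP//B3LYP-D3(BJ)/def2-SVP in the gas phase, in free energy (harmonic, 1 M), above the reactant at its lowest located minimum. The Grimme treatment gives a 15.0 kcal/mol barrier at ωB97M-V/def2-TZVP//B3LYP-D3(BJ)/def2-SVP in the gas phase, in free energy (low modes after Grimme, 1 M), above the reactant at its lowest located minimum.

Which of these is "the barrier"? Each one is, once its kind of energy is named.

Where, then, does the step lead?

The step has a reaction energy of -38.8 kcal/mol at B3LYP-D3(BJ)/def2-SVP in the gas phase, in electronic energy, between the minima at the two ends of the path.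

The step has a reaction energy of -50.0 kcal/mol at ωB97M-V/def2-TZVP//B3LYP-D3(BJ)/def2-SVP in the gas phase, in electronic energy, between the minima at the two ends of the path.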